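What the forecaster could see were the structures and the bonds that change. What it could not see was any number from the calculation. The step as drawn runs `c1(CN)[cH:3][cH:7][c:6](OC(=O)Oc2ccc(Cl)cc2)cc1.[CH3:8]>>O(c1ccc(Cl)cc1)C(O[C:6]1[C@@H:7]([CH:3]=C(C=C1)CN)[CH3:8])=O`. What happens here is an addition of a small carbon radical to a ring carbon of a six-membered aromatic ring. In the substrate, C7 is a ring carbon carrying one hydrogen, C6 next to it bears the oxygen of the carbonate group, and C3 is the other ring neighbour of C7. C8 is the methyl carbon. The bond C7-C8 forms, and in the product as drawn C7-C6 and C3-C7 are single bonds.

The forecaster judged that this ring position would behave much like benzene and perhaps react slightly more readily. The forecaster reasoned that the oxygen on C6 should slightly help the developing spin at that carbon. The forecaster thought that the same group should make the ring slightly more receptive to a mildly nucleophilic methyl radical. It expected only a small effect from the aminomethyl group. The forecaster argued that the free energy barrier would come mainly from the cost of combining two separate species into one. On top of that cost it expected an electronic barrier typical of methyl addition to a simple aromatic ring, plus a small zero-point addition. The forecaster reasoned that the transition state would be early and the forming bond long. It expected the disruption of the ring to put that bond toward the shorter side of the range for methyl additions to unsaturated carbons.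

Now to the calculation. In what follows, the zero is the separate molecules, in gas-phase free energy (low modes after Grimme, 298 K, 1 atm). The neural network potential OrbMol v2 provided energies and geometries.

For the methyl radical adding at C7, the computation gives a barrier of 19.5 kcal/mol. The blind forecast of 16.0 kcal/mol for the barrier proved 3.5 kcal/mol too low. The step as a whole has a reaction energy that comes to -3.9 kcal/mol between the separate, relaxed molecules of the two sides. The path was followed from one starting conformer.

Next, the ring bonds around the attacked carbon. The substrate has C7-C6 at 1.38 Å at the reactant end of the path and a C3-C7 distance of 1.39 Å at the reactant end. The transition state shows C7-C6 of length 1.41 Å in the transition state and a C3-C7 distance of 1.42 Å at the transition state. The product has C7-C6 at 1.49 Å at the end of the path and a C3-C7 distance of 1.50 Å at the path's product end.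

That leaves the bond between the methyl carbon and the ring. The product holds it at a C7-C8 distance of 1.54 Å at the path's product end. The transition state shows C7-C8 at 2.17 Å at the saddle point. The forecast of 2.27 Å for C7-C8 turned out 0.10 Å too long. The potential imitates ωB97M-V with def2-TZVPD. To match DFT on similar steps, the energy of the separated reactants was raised by four tenths of a kcal/mol.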